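`O=c1o[cH:4][cH:2][cH:5][cH:6]1.COC(OC)[CH:7]=[CH2:3]`

Start with the drawing. The pyrone ring `O=c1[cH:6][cH:5][cH:2][cH:4]o1` has its lactone carbonyl next to C6 and its ring oxygen next to C4. The alkene partner has a methylene end, C3, and a substituted carbon, C7. In one member that alkene is `[CH2:3]=[CH:7]C(OC)OC`, with a dimethoxymethyl group on C7, and in the other it is `[CH2:3]=[CH:7]c1ccc(C)cc1`, with a 4-methylphenyl group on C7. The reaction as drawn for the first of these is `O=c1o[cH:4][cH:2][cH:5][cH:6]1.COC(OC)[CH:7]=[CH2:3]>>COC(OC)[C@H:7]1[C@@H:6]2C(=O)O[C@@H:4]([CH:2]=[CH:5]2)[CH2:3]1`. Two bonds form, C6-C7 and C4-C3, and along the way C5-C2 rises to a double bond while C7-C3, C4-C2 and C5-C6 drop to single bonds. The changed group thus sits directly on an atom that gains a bond.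

The forecaster pictured the pyrone as a diene short of electrons, one that should react best with a conjugated partner. The forecaster reasoned that the 4-methylphenyl ring would conjugate with the double bond and would narrow the frontier orbital gap. The forecaster judged that the dimethoxymethyl group would behave like a plain saturated substituent with no such help. The forecaster expected the 4-methylphenyl member to have the lower barrier, and it guessed a size for the gap between the two.

What follows is electronic energy at ωB97M-V/def2-TZVP on geometries from B3LYP-D3(BJ)/def2-SVP in the gas phase wherever nothing else is named, with each barrier counted from the separated molecules. The blind forecast that the 4-methylphenyl member would have the lower barrier holds: the barrier in electronic energy above the separated molecules at ωB97M-V/def2-TZVP//B3LYP-D3(BJ)/def2-SVP in the gas phase for the dimethoxymethyl member, 19.2 kcal/mol, is higher than that for the 4-methylphenyl member, 18.0 kcal/mol. On the size of that gap, the blind forecast of 3.0 kcal/mol for the gap by which the 4-methylphenyl member would lie below the other, both barriers taken in electronic energy above the separated molecules at ωB97M-V/def2-TZVP//B3LYP-D3(BJ)/def2-SVP in the gas phase, came out 1.8 kcal/mol too large, which counts as a hit. For the pair as drawn, the barrier in electronic energy above the separated molecules at ωB97M-V/def2-TZVP//B3LYP-D3(BJ)/def2-SVP in the gas phase of the dimethoxymethyl member lies 1.2 kcal/mol above that of the 4-methylphenyl member. A second pair of barriers comes from the geometry calculation itself: the barrier in electronic energy above the separated molecules at B3LYP-D3(BJ)/def2-SVP in the gas phase for the dimethoxymethyl member, 14.6 kcal/mol, is higher than that for the 4-methylphenyl member, 13.3 kcal/mol.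

Now the transition states. The group sits on C7. The bond to ask about now is C6-C7, the one that C7 makes to the pyrone ring. Bond orders are Wiberg bond orders in the IAO basis, at B3LYP-D3(BJ)/def2-SVP. Start with its length: C6-C7 at the transition state of the 4-methylphenyl member, 2.51 Å, is longer than that bond at the transition state of the dimethoxymethyl member, 2.28 Å. In bond order, the share of its change in bond order that C6-C7 has made at the transition state of the dimethoxymethyl member, 36%, is larger than that at the transition state of the 4-methylphenyl member, 27%.

The other new bond, C4-C3, joins the methylene end of the alkene to the ring carbon beside the oxygen. Here C4-C3 at the transition state of the dimethoxymethyl member, 2.12 Å, is longer than that bond at the transition state of the 4-methylphenyl member, 1.98 Å, and the share of its change in bond order that C4-C3 has made at the transition state of the dimethoxymethyl member, 43%, is smaller than that at the transition state of the 4-methylphenyl member, 52%.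

Taking each member on its own, C6-C7 at the transition state of the 4-methylphenyl member, 2.51 Å, is longer than C4-C3, 1.98 Å, and C4-C3 is further along than C6-C7 at the transition state of the 4-methylphenyl member. In the other member, C6-C7 at the transition state of the dimethoxymethyl member, 2.28 Å, is longer than C4-C3, 2.12 Å. As for the place on the path, the transition state is early in both members. At the product end of the step, the reaction energy in electronic energy between the separate, relaxed molecules of the two sides at ωB97M-V/def2-TZVP//B3LYP-D3(BJ)/def2-SVP in the gas phase for the 4-methylphenyl member, -29.1 kcal/mol, is higher than that for the dimethoxymethyl member, -31.0 kcal/mol.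

Does the C4-C3 distance at the transition state go along with the barrier here?

In this pair the lower barrier in electronic energy above the separated molecules at ωB97M-V/def2-TZVP//B3LYP-D3(BJ)/def2-SVP in the gas phase goes with the shorter C4-C3 distance at the transition state.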